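`CCC[C-:9]([C:7](C)=[CH2:5])[N+:1](C)=[CH2:4]>>CCC[C:9]1=[C:7](C)[CH2:5][CH2:4][N:1]1C`

`C[C:7](=[CH2:5])[C-:9](C#N)[N+:1](C)=[CH2:4]>>C[C:7]1=[C:9](C#N)[N:1](C)[CH2:4][CH2:5]1`

Read from left to right, both reactions drawn here are of one class: each is a 1,5-electrocyclisation of a C-vinyl azomethine ylide.

The propyl member and the cyano member share one skeleton. Each reactant is an open chain of five atoms, running C4, N1, C9, C7, C5. Its ends are two methylene carbons: C4 is double-bonded to N1, and C5 is double-bonded to C7. N1 carries a methyl group and a formal positive charge, C7 carries a methyl group, and C9 carries a formal negative charge. In both reactions the C4-C5 bond forms between the chain ends, and no bond breaks. N1-C4 drops to a single bond, C7-C5 drops to a single bond, and C9-C7 rises to a double bond. Each product is neutral and contains a five-membered ring with one nitrogen atom. The ring runs N1, C4, C5, C7, C9, and the methyl groups remain on N1 and C7. The one changed group stands on C9: a propyl group in the propyl member, a cyano group in the cyano member. C9 is an end of the C9-C7 bond and no end of the C4-C5 bond; it lies two bonds from C4 through N1 and two bonds from C5 through C7. In each product the group remains on C9, now a ring carbon.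

The two barriers have the same kind of zero: the reactant at its lowest located minimum; each structure is the one optimised at B3LYP-D3(BJ)/def2-SVP, whatever the level of its energy; all barriers here are electronic energies in the gas phase; two barriers that lie 1.0 kcal/mol or less apart count as too close to call. For the propyl member the barrier at B3LYP/def2-SVP is 9.4 kcal/mol, for the cyano member it is 12.5 kcal/mol; between the two lies a gap of 3.1 kcal/mol, the propyl member being the lower. The barriers at B3LYP-D3(BJ)/def2-SVP are 8.8 kcal/mol for the propyl member and 12.4 kcal/mol for the cyano member: the propyl member has the lower barrier, by 3.6 kcal/mol. From B3LYP/def2-SVP to B3LYP-D3(BJ)/def2-SVP the propyl member's barrier moves by -0.6 kcal/mol and the cyano member's by -0.1 kcal/mol; the cyano member's barrier less the propyl member's makes a gap of +3.1 kcal/mol before the change and of +3.6 kcal/mol after, a move of 0.5 kcal/mol. With 141 pairs of 99 reactions of this class counted, the median size of a barrier's move is 0.3 kcal/mol, that of a gap's move 0.1 kcal/mol; 0.6 kcal/mol or less is the move of eight gaps in ten; among the 76 pairs with a called gap at B3LYP/def2-SVP the order is the same at B3LYP-D3(BJ)/def2-SVP for 69, the other way round for none and too close to call for 7; this pair is among those counted. Should a further pair of this class come up, the estimate of the gap at B3LYP-D3(BJ)/def2-SVP is the gap at B3LYP/def2-SVP, to within 0.6 kcal/mol in eight cases of ten; a barrier by itself moves by 0.3 kcal/mol in the median, at least twice as far as a gap (0.1 kcal/mol); none of these numbers says how accurate either level is. For this pair the gap's move is 0.5 kcal/mol: within the 0.6 kcal/mol that covers eight cases of ten; the order of the two holds, with the propyl member the lower at B3LYP/def2-SVP as at B3LYP-D3(BJ)/def2-SVP.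

How often such an estimate holds was counted on some computed cases of the class; for further cases it may hold less often.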